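`[H]/[C-:1]=[N+:3](\C)[C:8]#N`

Which groups sit on the reacting atoms? One hydrogen sits on C1, while a methyl group and a cyano group sit on N3, and C8 is the carbon of that cyano group: `[H]/[C-:1]=[N+:3](\C)[C:8]#N>>C/[N:3]=[CH:1]/[C:8]#N`.

The bonds that change in this step: a carbon-carbon bond forms and a carbon-nitrogen bond breaks; the members of its class, steps that start from one molecule, drawn from a public data set and recomputed here, share this pattern. The sorting looks at the changing bonds and at which of them share an atom, at nothing beyond in the molecule; the members hold up to 10 non-hydrogen atoms.

How are C1 and N3 joined in the starting molecule? A double bond links them as drawn, with a formal negative charge on C1 and a formal positive charge on N3. These two charges stand on neighbouring atoms, and the molecule as a whole is neutral.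

Which bonds change, and between which atoms? N3-C8 breaks and C1-C8 forms in the same step. The two bonds share C8, the one atom that changes its partner. The cyano group stands on N3 in the reactant and on C1 in the product.

What do the reacting atoms form at the saddle point? There C1, N3 and C8 form a ring of three atoms.

What is new in the product? The new bond is C1-C8, and the molecule is a neutral imine with both formal charges gone. C1 now bears the hydrogen and the cyano group, and N3 bears the methyl group alone.

One level throughout, B3LYP-D3(BJ)/def2-SVP, gas phase, geometries and harmonic frequencies included; in this class one molecule passes through the saddle point; each barrier is taken from the minimum at the reactant end of the path. A barrier with zero-point energy is the electronic barrier plus the change in the energy that vibrations retain at absolute zero. With zero-point energy the barrier of this step reads 33.2 kcal/mol, in electronic energy 35.0 kcal/mol: they differ by the correction, -1.8 kcal/mol. Counted over 135 of the class's steps, the correction has a median of -1.7 kcal/mol; the middle four fifths reach from -2.8 kcal/mol to -1.0 kcal/mol; the step told here lies inside that range. For a further step of the class: its electronic barrier less 1.7 kcal/mol, margin 1.1 kcal/mol: enough in at least four of five counted steps. 35.0 kcal/mol less 1.7 kcal/mol leaves 33.3 kcal/mol; computed: 33.2 kcal/mol; the gap, 0.1 kcal/mol, lies inside the margin.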